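In `C[C:5]1=[CH:7][CH:3]=[C:12](C(F)(F)F)[CH2:6][CH2:4]1`, a six-membered ring, a methyl group sits on C5 and a trifluoromethyl group on C12, and the two ring methylene carbons stand beside these substituted carbons: C4 is bonded to C5, C6 to C12, and C4 to C6. The partner is ethyne, `C#C`. The products are `Cc1ccc(C(F)(F)F)cc1`, a benzene ring bearing the methyl and trifluoromethyl groups para to each other, and ethene, `C=C`. With labels, the reaction reads `C[C:5]1=[CH:7][CH:3]=[C:12](C(F)(F)F)[CH2:6][CH2:4]1.[CH:2]#[CH:10]>>C[c:5]1[cH:7][cH:3][c:12](C(F)(F)F)[cH:6][cH:4]1.[CH2:2]=[CH2:10]`.

As drawn, from left to right, this step is a transfer of two hydrogens from a cyclohexadiene to an alkyne, drawn as one step.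

In the reactant ring, C5-C7 and C3-C12 are the double bonds, joined by the single bond C7-C3. C4 and C6 each bear two hydrogens. H6 passes from C6 to C2, and H4 passes from C4 to C10: the bonds H6-C6 and C4-H4 break, and H6-C2 and H4-C10 form. C2 and C10 carry one hydrogen each in ethyne and two each in ethene, and C2-C10, a triple bond on the left, is a double bond on the right. In the benzene ring of the product, C6-C4, C6-C12, C4-C5 and C7-C3 have gained double-bond character, and C5-C7 and C3-C12, drawn double in the reactant, are ring bonds of the same kind.

All energies are electronic energies in the gas phase; a reaction energy is the difference between the separate, relaxed molecules of the two sides; the two levels differ in how the energy is computed, not in the structures: the geometries are those of B3LYP-D3(BJ)/def2-SVP. This step's reaction energy reads -51.2 kcal/mol at B3LYP-D3(BJ)/def2-SVP and -50.4 kcal/mol at B3LYP-D3(BJ)/def2-TZVP; that is a shift of +0.8 kcal/mol. Over 46 counted steps of this class, the shift has its median at +0.9 kcal/mol; +0.6 kcal/mol to +1.4 kcal/mol holds eight of ten; this step, one of those counted, lies inside that span. On a further step of the class, its reaction energy at B3LYP-D3(BJ)/def2-SVP plus 0.9 kcal/mol stands for the one at B3LYP-D3(BJ)/def2-TZVP, with a margin of 0.5 kcal/mol (how far that span reaches from its median); the margin is on the shift between the two levels alone, not on how accurate either level is; the margin, 0.5 kcal/mol, is more than half of the median's 0.9 kcal/mol: the rule tells which way the reaction energy shifts rather than by how much. On this step: -51.2 kcal/mol plus 0.9 kcal/mol gives -50.3 kcal/mol; at B3LYP-D3(BJ)/def2-TZVP the calculation gives -50.4 kcal/mol, 0.1 kcal/mol away, inside the margin; without the median shift the two values lie 0.8 kcal/mol apart.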